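What stays the same in both reactions is the reacting chain and the phenyl group at its end. We draw it on the board for the 2-chlorophenyl member: `Clc1ccccc1[C:9](=[CH2:3])[N-:4][N+:6]#[C:5]c1ccccc1>>Clc1ccccc1[C:9]1=[N:4][N:6]=[C:5](c2ccccc2)[CH2:3]1`. Reading along the chain, C5 carries the phenyl group and is triply bonded to N6, N6 bears the positive formal charge and is joined to N4, N4 bears the negative formal charge and is joined to C9, and C9 holds a double bond to the methylene end C3. On the right of the arrow the chain has closed on itself into a five-membered ring.

We go through the changes one bond at a time. C5-C3 is the new bond. N4-C9 rises to a double bond. C9-C3 drops to a single bond. C5-N6 goes from triple to double as drawn.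

Now the one change. The second member starts from `[CH2:3]=[C:9]([N-:4][N+:6]#[C:5]c1ccccc1)C(F)F`: the difluoromethyl group stands on C9 where the 2-chlorophenyl group stood. Neither group is on C5 or C3. C9 is an atom whose two bonds, N4-C9 and C9-C3, both change order, and it is the direct neighbour of C3, where the new bond ends. What does this swap do to the height of the barrier? Does it touch C5-C3? Does the charge at C5 respond? And where does each step end?

Height comes up for us now. Barriers are counted from the reactant at its lowest located minimum; unless something else is named they are given in electronic energy, in the gas phase, at ωB97M-V/def2-TZVP//B3LYP-D3(BJ)/def2-SVP. In this pair, from the difluoromethyl member to the 2-chlorophenyl member the barrier in electronic energy above the reactant at its lowest located minimum at ωB97M-V/def2-TZVP//B3LYP-D3(BJ)/def2-SVP in the gas phase goes down by 1.7 kcal/mol, from 13.9 kcal/mol to 12.2 kcal/mol.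

Next we look at each transition state. C3 stands next to the substituted atom. We start there, with C5-C3. Charges are IAO charges and bond orders are Wiberg bond orders in the IAO basis, at B3LYP-D3(BJ)/def2-SVP. The two members are about the same in the share of its change in bond order that C5-C3 has made and the charge on C3, all at the transition state.

Where does the saddle point stand on the way from reactant to product? The transition state is early in both members.

Now the other end of the new bond. At C5 the calculation has a charge of 0.06 e on C5 at the transition state of the difluoromethyl member, beside a charge of 0.04 e on C5 at the transition state of the 2-chlorophenyl member.

The two products differ in the same group on C9: `Clc1ccccc1C1=NN=C(c2ccccc2)C1` and `FC(F)C1=NN=C(c2ccccc2)C1`. What does closing the ring give in energy? The reaction energy in electronic energy between the separate, relaxed molecules of the two sides at ωB97M-V/def2-TZVP//B3LYP-D3(BJ)/def2-SVP in the gas phase for the difluoromethyl member, -50.5 kcal/mol, is higher than that for the 2-chlorophenyl member, -53.6 kcal/mol.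

Last on the board comes the barrier at the level of the geometries: the barrier in electronic energy above the reactant at its lowest located minimum at B3LYP-D3(BJ)/def2-SVP in the gas phase for the 2-chlorophenyl member, 15.3 kcal/mol, is lower than that for the difluoromethyl member, 18.2 kcal/mol.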